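Start with what sits on the reacting atoms in `Fc1c(F)c(F)c([N:2]=[N+:7]=[N-:5])c(F)c1F.C[C:3]1=[CH:9]C1>>C[C@:3]12C[C@H:9]1[N:5]=[N:7][N:2]2c1c(F)c(F)c(F)c(F)c1F`. N2 carries a pentafluorophenyl ring, N7 stands in the middle of the azide chain, and N5 is its bare end. On the other partner, C3 carries a methyl group and C9 a hydrogen, and the two share a double bond inside a three-membered ring.

Which bonds must change? N2-C3 and N5-C9 form, and C3-C9 and N2-N7 drop to single bonds. The product has a five-membered ring of N2, N7, N5, C9 and C3.

As drawn, from left to right, this step is a 1,3-dipolar cycloaddition of an azide to an alkene.

What would you expect from these structures? The forecaster reasoned that a double bond held in a three-membered ring would be an exceptionally good partner. Bending C3 and C9 toward their product shape should cost little energy, so the barrier should be low. The reaction energy should be strongly negative. The forecaster reasoned that trading two pi bonds for two new single bonds would release energy, and that the three-membered ring would release a large further amount on losing its double bond. Loss of conjugation between the azide and the aryl ring should take part of that back, and so should the fusion of the two rings.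

Now for the numbers. What follows is electronic energy at ωB97M-V/def2-TZVP on geometries from B3LYP-D3(BJ)/def2-SVP in the gas phase, with each barrier counted from the separated molecules, wherever nothing else is named. The climb comes out as a barrier of 12.8 kcal/mol in electronic energy above the separated molecules at ωB97M-V/def2-TZVP//B3LYP-D3(BJ)/def2-SVP in the gas phase. The blind forecast of 9.0 kcal/mol for the barrier in electronic energy above the separated molecules at ωB97M-V/def2-TZVP//B3LYP-D3(BJ)/def2-SVP in the gas phase proved 3.8 kcal/mol too low.

That is the bare electronic value, so let us walk through the other kinds of energy. Take the next kind and you get a barrier of 13.7 kcal/mol in electronic energy with zero-point energy above the separated molecules at ωB97M-V/def2-TZVP//B3LYP-D3(BJ)/def2-SVP in the gas phase.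

The enthalpy of activation is the heat content of the saddle point minus that of the starting molecules at a given temperature, with zero-point and thermal motion counted in. Next comes a barrier of 13.2 kcal/mol in enthalpy above the separated molecules at ωB97M-V/def2-TZVP//B3LYP-D3(BJ)/def2-SVP in the gas phase. One step further you find a barrier of 26.2 kcal/mol in free energy (harmonic, 1 atm) above the separated molecules at ωB97M-V/def2-TZVP//B3LYP-D3(BJ)/def2-SVP in the gas phase. Treat the low modes by another recipe and you reach a barrier of 27.1 kcal/mol in free energy (low modes after Grimme, 1 atm) above the separated molecules at ωB97M-V/def2-TZVP//B3LYP-D3(BJ)/def2-SVP in the gas phase. Change the standard state and you arrive at a barrier of 25.2 kcal/mol in free energy (low modes after Grimme, 1 M) above the separated molecules at ωB97M-V/def2-TZVP//B3LYP-D3(BJ)/def2-SVP in the gas phase.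

From where do you count? All of these start at the separated molecules. The two partners also form a complex, and that minimum is a second zero. Counting from it, you get a barrier of 18.6 kcal/mol in electronic energy above the complex of the two partners at ωB97M-V/def2-TZVP//B3LYP-D3(BJ)/def2-SVP in the gas phase. The same zero also gives a barrier of 19.5 kcal/mol in free energy (low modes after Grimme, 1 atm) above the complex of the two partners at ωB97M-V/def2-TZVP//B3LYP-D3(BJ)/def2-SVP in the gas phase.

And where does the step lead? The step shows a reaction energy of -55.7 kcal/mol in electronic energy between the separate, relaxed molecules of the two sides at ωB97M-V/def2-TZVP//B3LYP-D3(BJ)/def2-SVP in the gas phase. The blind forecast of -50.0 kcal/mol for the reaction energy in electronic energy between the separate, relaxed molecules of the two sides at ωB97M-V/def2-TZVP//B3LYP-D3(BJ)/def2-SVP in the gas phase proved 5.7 kcal/mol too high. The path has a reaction energy of -49.8 kcal/mol in electronic energy between the minima at the two ends of the path at ωB97M-V/def2-TZVP//B3LYP-D3(BJ)/def2-SVP in the gas phase. The path also has a reaction energy of -43.8 kcal/mol in electronic energy between the minima at the two ends of the path at B3LYP-D3(BJ)/def2-SVP in the gas phase.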